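Bonds made and broken in `O=[N+]([O-])c1ccc([C:2]2=[CH:3][C:4](=O)[CH2:7]2)cc1>>O=[N+]([O-])c1ccc([C:2]([CH:3]=[C:4]=O)=[CH2:7])cc1`: C4-C7 breaks, and the drawing shows no new bond between atoms that were apart. The four-membered ring opens, the nitrophenyl group stays on C2, and the carbonyl oxygen stays on C4. Around the break the drawn bonds shuffle: C4-C3 rises to a double bond, C2-C7 rises to a double bond, and C3-C2 drops to a single bond.

As drawn, from left to right, this step is an electrocyclic ring opening of a cyclobutenone to a vinylketene.

When a colleague hands me one barrier for a step, I want to know what kind of number I am holding. How high is the saddle point above the closed ring? Which energy is being quoted, and what happens to the figure as each correction goes on? Does the choice of reference state move it?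

To keep the accounts straight, what follows is electronic energy at ωB97M-V/def2-TZVP on geometries from B3LYP-D3(BJ)/def2-SVP in the gas phase wherever nothing else is named, with each barrier counted from the reactant at its lowest located minimum. The plain figure for opening the ring is a 27.6 kcal/mol barrier in electronic energy above the reactant at its lowest located minimum at ωB97M-V/def2-TZVP//B3LYP-D3(BJ)/def2-SVP in the gas phase. Zero-point energy is the next correction on my list, and with it the step carries a 25.9 kcal/mol barrier in electronic energy with zero-point energy above the reactant at its lowest located minimum at ωB97M-V/def2-TZVP//B3LYP-D3(BJ)/def2-SVP in the gas phase. Enthalpy is the next entry in my notebook, and there the ring opening shows a 25.9 kcal/mol barrier in enthalpy above the reactant at its lowest located minimum at ωB97M-V/def2-TZVP//B3LYP-D3(BJ)/def2-SVP in the gas phase. Free energy comes next, and the step carries a 26.0 kcal/mol barrier in free energy (harmonic, 1 atm) above the reactant at its lowest located minimum at ωB97M-V/def2-TZVP//B3LYP-D3(BJ)/def2-SVP in the gas phase. As a cross-check on the method that made the geometries, going from electronic energy to free energy (harmonic, 1 atm) at B3LYP-D3(BJ)/def2-SVP in the gas phase lowers the barrier, counted from the reactant at its lowest located minimum, by 1.6 kcal/mol. The soft vibrations can be handled another way, and that version gives a 25.9 kcal/mol barrier in free energy (low modes after Grimme, 1 atm) above the reactant at its lowest located minimum at ωB97M-V/def2-TZVP//B3LYP-D3(BJ)/def2-SVP in the gas phase.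

The standard state of a free energy fixes the reference at which each dissolved species is counted: a set concentration in place of a set gas pressure. With that reference, the harmonic treatment brings a 26.0 kcal/mol barrier in free energy (harmonic, 1 M) above the reactant at its lowest located minimum at ωB97M-V/def2-TZVP//B3LYP-D3(BJ)/def2-SVP in the gas phase. The soft-mode treatment at that reference brings a 25.9 kcal/mol barrier in free energy (low modes after Grimme, 1 M) above the reactant at its lowest located minimum at ωB97M-V/def2-TZVP//B3LYP-D3(BJ)/def2-SVP in the gas phase.

Now the far end of the path: what does the open vinylketene cost against the closed ring? The path has a reaction energy of 0.2 kcal/mol in electronic energy between the minima at the two ends of the path at B3LYP-D3(BJ)/def2-SVP in the gas phase. The step shows a reaction energy of 0.9 kcal/mol in electronic energy between the minima at the two ends of the path at ωB97M-V/def2-TZVP//B3LYP-D3(BJ)/def2-SVP in the gas phase.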